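On seeing `C/C=C\C(O)=C(C)C` beside `CC1C=C(O)C1(C)C`, the forecaster's first thought was that the two ends of a conjugated chain of four carbons join to close a small ring, a closure involving four electrons. The labelled reaction is `C[C:9](C)=[C:1](O)/[CH:2]=[CH:6]\C>>C[C:9]1(C)[C:1](O)=[CH:2][CH:6]1C`. As drawn, C9 bears two methyl groups, C1 bears the hydroxy group, C2 carries a hydrogen, and C6 carries a hydrogen and one methyl group. In the same step C9-C6 forms, C1-C9 drops to a single bond, C1-C2 rises to a double bond, and C2-C6 drops to a single bond. The four reacting atoms are the four members of the new ring.

The forecaster reasoned that the two chain ends should twist in the same sense, so that the terminal lobes could overlap in phase while the chain pinches inward. It expected the ring to be the costlier partner of the pair, since the product was thought to carry the burden of a four-membered ring and to trade two conjugated double bonds for an isolated one. From this it expected a reaction that costs energy, and it reasoned that the transition state should therefore lie on the product side, with the new bond already short. On the substituents, the forecaster thought that the methyl groups on C9 and C6 should press against one another as the ring closes, and that the methyl group on C6 should have to turn past the hydroxy-bearing carbon during the twist; both effects were expected to add to the barrier. The hydroxy group was expected to change the barrier only slightly. The forecaster thus committed to a value for the barrier, a value for the distance between the chain ends at the saddle point, and a late position of that saddle point.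

The geometry comes before the energies. At this level of theory the path runs in one stage, and the saddle point carries a single imaginary frequency of 475i cm-1. The optimised structures show C9-C6 at 2.26 Å at the transition state and C9-C6 at 1.59 Å at the product end of the path. How far has the bonding been rearranged at that point? For what follows, by bond order is meant the Wiberg bond order in the IAO basis, by charge the IAO charge. The new contact shows a C9-C6 bond order of 0.50 at the transition state, and C9-C6 stands at 51% of its change in bond order. Around the rest of the ring the model finds a C1-C9 bond order of 1.27, a C1-C2 bond order of 1.49 and a C2-C6 bond order of 1.35. The charges on the two joining carbons can be read in pairs: C9 has a charge of -0.07 e on C9 at the reactant end of the path and a charge of -0.02 e on C9 at the transition state. For the other terminus the model gives a charge of -0.11 e on C6 at the reactant end of the path and a charge of -0.07 e on C6 at the transition state.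

The remaining question is the cost of reaching this geometry. As a convention, barriers are counted from the minimum at the reactant end of the path; unless something else is named they are given in electronic energy, in the gas phase, at B3LYP-D3(BJ)/def2-SVP. The closure then has a 45.9 kcal/mol barrier, and the model gives a reaction energy of 7.6 kcal/mol between the minima at the two ends of the path at B3LYP-D3(BJ)/def2-SVP.

The three guesses can now be set against these values, one at a time. On the energy, the blind forecast of 40.0 kcal/mol for the barrier at B3LYP-D3(BJ)/def2-SVP came out 5.9 kcal/mol too low. On the distance between the chain ends, the blind forecast of 2.15 Å for C9-C6 at the transition state came out 0.11 Å too short, which counts as a hit. On the place of the saddle point along the path, the blind forecast that the transition state would be late does not hold: the saddle point is central.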